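`Clc1cccc([N:1]=[N+:8]=[N-:2])c1.C[C:5](C=O)=[CH2:6]`

Five atoms, N1, N8, N2, C5 and C6, make up the ring in which the bonds change at the saddle point of this step, drawn here as `Clc1cccc([N:1]=[N+:8]=[N-:2])c1.C[C:5](C=O)=[CH2:6]>>C[C@@:5]1(C=O)[N:2]=[N:8][N:1](c2cccc(Cl)c2)[CH2:6]1`. As drawn, from left to right, this step is a 1,3-dipolar cycloaddition of an azide to an alkene. What can the drawing alone tell us? N1 carries the chlorinated benzene ring and sits at one end of the azide, N2 stands at the other end, and N8 lies between them. In the alkene, C5 bears a methyl group and the aldehyde group, and C6 is the methylene end. Two bonds form: N1-C6 and N2-C5. C6-C5 drops to a single bond, and N1-N8 drops to a single bond as well. At the saddle point the carbonyl group on C5 is s-cis, its oxygen on the same side of its bond to C5 as the double bond C6-C5.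

A sceptic wants to know where the structures come from before trusting any energy. The saddle point and the minima on both sides were optimised at B3LYP-D3(BJ)/def2-SVP, and each other level named here is a single point on those structures. Three things stay open. How high is the barrier at the level of the optimisation? What does each other level give for it? And what does each give for the reaction energy?

Unless something else is named, barriers are counted from the separated molecules and given in electronic energy, in the gas phase, at B3LYP-D3(BJ)/def2-SVP. For the level of the optimisation, the calculation gives a barrier of 13.5 kcal/mol at B3LYP-D3(BJ)/def2-SVP in the gas phase, in electronic energy, above the separated molecules. What separates the two sides of the drawn equation? The answer from the calculation is a -24.7 kcal/mol reaction energy at B3LYP-D3(BJ)/def2-SVP in the gas phase, in electronic energy, between the separate, relaxed molecules of the two sides.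

What becomes of these two numbers under a second level? The next to test is M06-2X/6-31G(d). Its single point yields a barrier of 17.4 kcal/mol at M06-2X/6-31G(d)//B3LYP-D3(BJ)/def2-SVP in the gas phase, in electronic energy, above the separated molecules. Beside it stands a -31.3 kcal/mol reaction energy at M06-2X/6-31G(d)//B3LYP-D3(BJ)/def2-SVP in the gas phase, in electronic energy, between the separate, relaxed molecules of the two sides. How large is the shift in the barrier? With B3LYP-D3(BJ)/def2-SVP as the reference, M06-2X/6-31G(d)//B3LYP-D3(BJ)/def2-SVP gives a barrier, counted from the separated molecules, that is 3.9 kcal/mol higher, in electronic energy in the gas phase.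

One level remains to be questioned, ωB97X-D/def2-TZVP. Its single point yields a barrier of 21.8 kcal/mol at ωB97X-D/def2-TZVP//B3LYP-D3(BJ)/def2-SVP in the gas phase, in electronic energy, above the separated molecules. Beside it stands a -25.0 kcal/mol reaction energy at ωB97X-D/def2-TZVP//B3LYP-D3(BJ)/def2-SVP in the gas phase, in electronic energy, between the separate, relaxed molecules of the two sides. And the shift in the barrier here? With B3LYP-D3(BJ)/def2-SVP as the reference, ωB97X-D/def2-TZVP//B3LYP-D3(BJ)/def2-SVP gives a barrier, counted from the separated molecules, that is 8.3 kcal/mol higher, in electronic energy in the gas phase.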